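The structures as drawn place two groups on the chain of reacting atoms in `CC[C:6](=[CH2:7])[N-:1][N+:3]#[C:4]c1ccccc1>>CC[C:6]1=[N:1][N:3]=[C:4](c2ccccc2)[CH2:7]1`: a phenyl group on C4 and an ethyl group on C6. The step drawn here, read from left to right, is a 1,5-electrocyclisation of an N-vinyl nitrile imine.

The reactant is an open chain of five atoms, read from its methylene end as C7, C6, N1, N3, C4. C7 carries two hydrogens and is joined to C6 by a double bond. C6 bears the ethyl group and is joined to N1 by a single bond. N1 carries the formal negative charge and bears no hydrogen; a single bond links it to N3, which carries the formal positive charge. N3 is joined to C4 by a triple bond, and the other neighbour of C4 is a carbon of the phenyl ring. The phenyl ring and the ethyl group hold none of the bonds that change.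

The bond to be made joins the two ends of the chain: C4-C7 forms, and it is the one new bond of the step. N1-C6 rises to a double bond, and C6-C7 drops to a single bond. C4-N3, a triple bond in the reactant, is drawn as a double bond in the product. As drawn, no bond breaks.

What is new in the product is a five-membered ring of three carbons and two adjacent nitrogens, neutral as drawn, with the ethyl group on C6, the phenyl group on C4 and a ring methylene at C7 between them.

Counted from the reactant at its lowest located minimum; in this class one molecule passes through the saddle point; all at B3LYP-D3(BJ)/def2-SVP in the gas phase, the geometries and harmonic frequencies too. Vibrations keep half a quantum each even at absolute zero: the zero-point energy; its change on the way to the saddle point goes into the barrier. In electronic energy 17.2 kcal/mol, with zero-point energy 16.5 kcal/mol: this reaction's correction comes to -0.7 kcal/mol. In the 99 reactions counted for this class the median correction is -0.7 kcal/mol, four in five from -0.8 kcal/mol to -0.5 kcal/mol. Among these reactions a correction of -0.7 kcal/mol brought the electronic barrier to the one with zero-point energy, within a margin of 0.2 kcal/mol, in at least four cases in five. For this reaction the median correction gives 16.5 kcal/mol, the computed barrier 16.5 kcal/mol: a gap of 0.0 kcal/mol, inside the margin.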